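`CC(=O)[C:5]#[N+:1][O-:8].CC(=O)N(C)[CH:3]=[CH2:4]`

Which bonds have to be made and broken among the atoms C5, C3, O8 and C4 in `CC(=O)[C:5]#[N+:1][O-:8].CC(=O)N(C)[CH:3]=[CH2:4]>>CC(=O)N(C)[C@@H:3]1[C:5](C(C)=O)=[N:1][O:8][CH2:4]1`?

The step drawn here, read from left to right, is a 1,3-dipolar cycloaddition of a nitrile oxide to an alkene.

Two bonds form, C5-C3 and O8-C4, and both are new on the product side. Of the bonds already present on the left, none breaks. C3-C4 drops to a single bond, and C5-N1, a triple bond on the left, is a double bond on the right.

Two molecules stand on the left. One, `CC(=O)[C:5]#[N+:1][O-:8]`, is a nitrile oxide. Its carbon C5 bears an acetyl group and is triply bonded to N1. N1 carries a positive formal charge, and O8, bonded to N1, carries a negative one. The other, `[CH2:4]=[CH:3]N(C)C(C)=O`, is an alkene with a methylene end, C4. Its second carbon, C3, bears one hydrogen and an amide nitrogen, and that nitrogen also carries a methyl group and an acetyl group.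

One molecule stands on the right, `CC(=O)[C:5]1=[N:1][O:8][CH2:4][C@@H:3]1N(C)C(C)=O`, with no formal charge on any atom. Its five-membered ring runs from C3 to C5, N1, O8 and C4, and back to C3. C3 is a stereocentre, drawn as one configuration, and C4 is a methylene group between O8 and C3.

A reaction energy is the difference between the separate, relaxed molecules of the two sides; the geometries come from B3LYP-D3(BJ)/def2-SVP and stay the same at both levels; electronic energies in the gas phase are used throughout.

From M06-2X/def2-TZVP to ωB97M-V/def2-TZVP this step's reaction energy goes from -44.0 kcal/mol to -48.0 kcal/mol: the reaction energy shifts by -4.0 kcal/mol.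

For this class (1,539 counted steps), the shift has its median at -4.3 kcal/mol; -5.1 kcal/mol to -3.3 kcal/mol holds eight of ten; this step is among those counted and lies inside that span.

With a further step of this class in hand, the reaction energy at ωB97M-V/def2-TZVP is estimated as the one at M06-2X/def2-TZVP less 4.3 kcal/mol, give or take 1.0 kcal/mol, as far as that span reaches from the median; the margin tells how well the one level can stand in for the other in this class, not how accurate either is.

This step by the rule: -44.0 kcal/mol less 4.3 kcal/mol comes to -48.3 kcal/mol; at ωB97M-V/def2-TZVP the calculation gives -48.0 kcal/mol, a gap of 0.3 kcal/mol, inside the margin.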